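`CC(C)Oc1ccc[c:3]([N+:9]#[C-:5])c1`

Two bonds concern us on this board, C3-C5, which has to form, and C3-N9, which has to break, and we write them beside the whole step: `CC(C)Oc1ccc[c:3]([N+:9]#[C-:5])c1>>CC(C)Oc1ccc[c:3]([C:5]#[N:9])c1`. On the left, ring carbon C3 carries N9, and N9 is triply bonded to the terminal C5, with a formal positive charge on N9 and a formal negative charge on C5. On the right, C3 carries C5, C5 is triply bonded to N9, and the formal charges are gone. Atoms C5 and N9 stay joined on both sides; what changes is which of the two is attached to C3. The isopropoxy group stands elsewhere on the six-membered ring, and none of its bonds is on our list.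

As drawn, from left to right, this step is a rearrangement of an isocyanide to a nitrile.

We have one set of geometries to work with. The saddle point and the minima on both sides were optimised at B3LYP-D3(BJ)/def2-SVP, and every other level we look at is a single point on those structures. How high is this saddle point, level by level? How far apart do the numbers lie? And what energy separates the two sides at each level?

Unless something else is named, an energy here is an electronic energy at B3LYP-D3(BJ)/def2-SVP in the gas phase, and a barrier is counted from the reactant at its lowest located minimum. Our starting number on the board is a 42.1 kcal/mol barrier in electronic energy above the reactant at its lowest located minimum at B3LYP-D3(BJ)/def2-SVP in the gas phase. Staying on the same structures, we take the levels one functional after another. The next line holds a 41.9 kcal/mol barrier in electronic energy above the reactant at its lowest located minimum at B3LYP/def2-SVP//B3LYP-D3(BJ)/def2-SVP in the gas phase. Under it we write a 37.9 kcal/mol barrier in electronic energy above the reactant at its lowest located minimum at PBE0-D3(BJ)/def2-TZVP//B3LYP-D3(BJ)/def2-SVP in the gas phase. The calculation then gives a 37.4 kcal/mol barrier in electronic energy above the reactant at its lowest located minimum at M06-2X/6-311+G(d,p)//B3LYP-D3(BJ)/def2-SVP in the gas phase. The last line of this column carries a 38.3 kcal/mol barrier in electronic energy above the reactant at its lowest located minimum at ωB97X-D/6-311+G(d,p)//B3LYP-D3(BJ)/def2-SVP in the gas phase.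

Now the energy between the two sides of the step, in a column of its own and in the same order. We begin with a -19.3 kcal/mol reaction energy in electronic energy between the separate, relaxed molecules of the two sides at B3LYP-D3(BJ)/def2-SVP in the gas phase. Beneath it goes a -19.5 kcal/mol reaction energy in electronic energy between the separate, relaxed molecules of the two sides at B3LYP/def2-SVP//B3LYP-D3(BJ)/def2-SVP in the gas phase. The third line has a -21.3 kcal/mol reaction energy in electronic energy between the separate, relaxed molecules of the two sides at PBE0-D3(BJ)/def2-TZVP//B3LYP-D3(BJ)/def2-SVP in the gas phase. The fourth has a -19.8 kcal/mol reaction energy in electronic energy between the separate, relaxed molecules of the two sides at M06-2X/6-311+G(d,p)//B3LYP-D3(BJ)/def2-SVP in the gas phase. The column closes with a -21.0 kcal/mol reaction energy in electronic energy between the separate, relaxed molecules of the two sides at ωB97X-D/6-311+G(d,p)//B3LYP-D3(BJ)/def2-SVP in the gas phase.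

With both columns written, we return to the saddle point and set each barrier against the one from the geometry's own level, keeping the same order.

Going from B3LYP-D3(BJ)/def2-SVP to B3LYP/def2-SVP//B3LYP-D3(BJ)/def2-SVP, in electronic energy in the gas phase, moves the barrier, counted from the reactant at its lowest located minimum, by 0.3 kcal/mol, which counts as about the same. On the next line, going from B3LYP-D3(BJ)/def2-SVP to PBE0-D3(BJ)/def2-TZVP//B3LYP-D3(BJ)/def2-SVP, in electronic energy in the gas phase, lowers the barrier, counted from the reactant at its lowest located minimum, by 4.3 kcal/mol. Then, going from B3LYP-D3(BJ)/def2-SVP to M06-2X/6-311+G(d,p)//B3LYP-D3(BJ)/def2-SVP, in electronic energy in the gas phase, lowers the barrier, counted from the reactant at its lowest located minimum, by 4.7 kcal/mol. And on the final line, going from B3LYP-D3(BJ)/def2-SVP to ωB97X-D/6-311+G(d,p)//B3LYP-D3(BJ)/def2-SVP, in electronic energy in the gas phase, lowers the barrier, counted from the reactant at its lowest located minimum, by 3.8 kcal/mol.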